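Here is today's step, class: `C1CC1[C@H:2]1[N:1]=[CH:7][CH2:5]1>>C1CC1/[CH:2]=[N:1]/[CH:7]=[CH2:5]`. Start with the bonds that have to be made and broken. C5-C2 breaks. C5-C7 rises to a double bond. N1-C2 rises to a double bond. C7-N1 drops to a single bond. You will notice that the list holds a single broken bond and that no bond forms between atoms that were apart: every other change is a change of order between atoms that stay joined. As drawn, from left to right, this step is a four-electron ring opening of a 1-azetine.

Now read the drawing with me. The reactant holds a four-membered ring. Its members are N1, C2, C5 and C7. N1 and C7 share the double bond of that ring. C5 is a methylene carbon, bonded to both C7 and C2. C2 carries one hydrogen and a cyclopropyl group, and it is drawn as a stereocentre. Now go to the right-hand side of the arrow. The ring with the nitrogen is gone. What you have there is an open chain running C2, N1, C7, C5, with a double bond at each end of it and the nitrogen bonded to C7 by a single bond. C5 has become a methylene end. The cyclopropyl group stays on C2, drawn the same on both sides, and none of its bonds stands on our list.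

So what do you want to know? How high is the barrier on the way from left to right? Where on the path does the transition state lie? How many stages does the path have? And where does the product end stand against the reactant end?

Two conventions, and then we walk. Energies are given in electronic energy at B3LYP-D3(BJ)/def2-SVP in the gas phase, unless something else is named, and a barrier is counted from the minimum at the reactant end of the path. Bond orders are Wiberg bond orders in the IAO basis.

Keep your eye on C5-C2, the bond that breaks, and on the energy beside it. 24% into the stretch of the path in which the bonds change, the electronic energy at B3LYP-D3(BJ)/def2-SVP in the gas phase stands at 25.1 kcal/mol above the minimum at the reactant end of the path; C5-C2 is 1.96 Å long (bond order 0.78).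

Where does the transition state lie? The transition state comes at 39% of the stretch of the path in which the bonds change, and judged by how far the bond changes have come, the transition state is central. How high is it? The calculation finds a barrier of 29.1 kcal/mol in electronic energy above the minimum at the reactant end of the path at B3LYP-D3(BJ)/def2-SVP in the gas phase. Beside it stands a barrier of 31.9 kcal/mol in electronic energy above the minimum at the reactant end of the path at ωB97M-V/def2-TZVP//B3LYP-D3(BJ)/def2-SVP in the gas phase.

At what place on the path has C5-C2 changed by half? C5-C2 is half changed at 43% of the stretch of the path in which the bonds change. And how many stages are there? The path has a single stage.

Stay with C5-C2 and go on to the next point of the path. 76% into the stretch of the path in which the bonds change, the electronic energy at B3LYP-D3(BJ)/def2-SVP in the gas phase stands at 14.6 kcal/mol above the minimum at the reactant end of the path; C5-C2 is 2.38 Å long (bond order 0.18). At 76% of that stretch the path is not yet at its end: the energy there lies 25.8 kcal/mol above the minimum at the product end of the path. For the whole step the calculation gives a -11.2 kcal/mol reaction energy in electronic energy between the minima at the two ends of the path at B3LYP-D3(BJ)/def2-SVP in the gas phase.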